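Let us put the reactant on the board, `C/[CH:3]=[CH:1]/[CH2:9][CH2:2]/[CH:4]=[CH:6]/C(N)=O`, and read what sits where. C3 carries a methyl group and is doubly bonded to C1. C1 is joined to the methylene C9, C9 to the methylene C2, and C2 to C4. C4 is doubly bonded to C6, and C6 bears the primary amide group. We have two alkenes held apart by a two-carbon tether, with a methyl group at one outer end and an amide at the other.

Now the product, `C[C@@H:3]([CH:1]=[CH2:9])[C@@H:6](C(N)=O)[CH:4]=[CH2:2]`. The outer ends are joined: C3-C6 forms. The tether is cut in its middle: C9-C2 breaks. C1-C9 rises to a double bond, and C2-C4 rises to a double bond as well. C3-C1 drops to a single bond, and C4-C6 drops to a single bond. C3 and C6 become stereocentres, while C9 and C2 become terminal methylene ends.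

At the saddle point the reacting atoms form a ring of six atoms, and the optimised structure has it as a chair, with the amide carbonyl group s-cis to the reacting C4-C6 double bond.

Before we write any energy we fix our convention: the level is B3LYP-D3(BJ)/def2-SVP in the gas phase and the energies are given in electronic energy, unless something else is named; a barrier is counted from the reactant at its lowest located minimum. The saddle point and the minima on both sides were optimised there, and every other level we name is a single point on those structures.

What is open, then? How high is the barrier for this step? And what happens to that number when we keep the structures and change the level?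

We take the shifts before the barriers. For the step on our board, in electronic energy in the gas phase, the change from B3LYP-D3(BJ)/def2-SVP to M06-2X/6-31G(d)//B3LYP-D3(BJ)/def2-SVP raises the barrier, counted from the reactant at its lowest located minimum, by 4.1 kcal/mol. Going on to the next level in our list, in electronic energy in the gas phase, the change from B3LYP-D3(BJ)/def2-SVP to ωB97X-D/def2-SVP//B3LYP-D3(BJ)/def2-SVP raises the barrier, counted from the reactant at its lowest located minimum, by 7.2 kcal/mol.

Now the barriers themselves, in the same order of levels: keeping the structures of the saddle point and of the minima on both sides as B3LYP-D3(BJ)/def2-SVP gave them, the barrier in electronic energy above the reactant at its lowest located minimum in the gas phase is 32.1 kcal/mol at B3LYP-D3(BJ)/def2-SVP, 36.2 kcal/mol at M06-2X/6-31G(d) and 39.3 kcal/mol at ωB97X-D/def2-SVP.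

That leaves the two sides of the equation, which we write in a line of their own. How does the product stand against the reactant? At the geometry's own level we obtain a reaction energy in electronic energy between the separate, relaxed molecules of the two sides at B3LYP-D3(BJ)/def2-SVP in the gas phase that comes to 4.8 kcal/mol. The second level in our order yields a reaction energy in electronic energy between the separate, relaxed molecules of the two sides at M06-2X/6-31G(d)//B3LYP-D3(BJ)/def2-SVP in the gas phase that comes to 3.8 kcal/mol. For the third we write down a reaction energy in electronic energy between the separate, relaxed molecules of the two sides at ωB97X-D/def2-SVP//B3LYP-D3(BJ)/def2-SVP in the gas phase that comes to 4.4 kcal/mol.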